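`CC(=O)[CH:8]=[N+:1]=[N-:6].CC[C:4](C)=[CH2:3]`

Look at the bonds you have to make. C8-C4 forms and N6-C3 forms; those are the two new bonds, and no bond is broken outright. Where do these atoms sit? In `CC(=O)[CH:8]=[N+:1]=[N-:6]`, C8 is the carbon that carries the acetyl group and is bonded to N1, while N6 is the terminal nitrogen with the formal negative charge. In `CC[C:4](C)=[CH2:3]`, C3 is the methylene end of the alkene and C4 is the carbon that bears a methyl and an ethyl group. So the substituted carbon of one molecule meets the substituted carbon of the other, and the terminal nitrogen takes the methylene end.

What happens to the bonds that were already there? C8-N1 drops to a single bond, and C4-C3 drops to a single bond as well. The product `CC[C@:4]1(C)[C@@H:8](C(C)=O)[N:1]=[N:6][CH2:3]1` keeps a double bond between its nitrogens. At the saddle point the reacting atoms C8, N1, N6, C3 and C4 form a ring of five atoms, with the acetyl carbonyl group s-trans to the C8-N1 bond.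

Now you need an energy, and with it a convention: barriers are counted from the separated molecules; unless something else is named they are given in electronic energy, in the gas phase, at B3LYP-D3(BJ)/def2-SVP. How high is the climb to this saddle point? On its own geometry level the calculation finds a 17.3 kcal/mol barrier in electronic energy above the separated molecules at B3LYP-D3(BJ)/def2-SVP in the gas phase. And what does closing the two bonds return? The answer is a -23.9 kcal/mol reaction energy in electronic energy between the separate, relaxed molecules of the two sides at B3LYP-D3(BJ)/def2-SVP in the gas phase.

What do other levels say on these same optimised structures? Take them by name, beginning with the change of basis set alone. That single point yields a 20.8 kcal/mol barrier in electronic energy above the separated molecules at B3LYP-D3(BJ)/def2-TZVP//B3LYP-D3(BJ)/def2-SVP in the gas phase. Against the starting level, in electronic energy in the gas phase, the change from B3LYP-D3(BJ)/def2-SVP to B3LYP-D3(BJ)/def2-TZVP//B3LYP-D3(BJ)/def2-SVP raises the barrier, counted from the separated molecules, by 3.5 kcal/mol. Its value for the whole step is a -17.8 kcal/mol reaction energy in electronic energy between the separate, relaxed molecules of the two sides at B3LYP-D3(BJ)/def2-TZVP//B3LYP-D3(BJ)/def2-SVP in the gas phase.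

Next you turn to another name on the list, which returns a 20.7 kcal/mol barrier in electronic energy above the separated molecules at M06-2X/6-311+G(d,p)//B3LYP-D3(BJ)/def2-SVP in the gas phase. Here in electronic energy in the gas phase, the change from B3LYP-D3(BJ)/def2-SVP to M06-2X/6-311+G(d,p)//B3LYP-D3(BJ)/def2-SVP raises the barrier, counted from the separated molecules, by 3.3 kcal/mol. For the step from end to end you get a -29.4 kcal/mol reaction energy in electronic energy between the separate, relaxed molecules of the two sides at M06-2X/6-311+G(d,p)//B3LYP-D3(BJ)/def2-SVP in the gas phase.

One level remains, and it delivers a 21.9 kcal/mol barrier in electronic energy above the separated molecules at ωB97M-V/def2-TZVP//B3LYP-D3(BJ)/def2-SVP in the gas phase. For the step as a whole it has a -30.0 kcal/mol reaction energy in electronic energy between the separate, relaxed molecules of the two sides at ωB97M-V/def2-TZVP//B3LYP-D3(BJ)/def2-SVP in the gas phase. As for the shift, in electronic energy in the gas phase, the change from B3LYP-D3(BJ)/def2-SVP to ωB97M-V/def2-TZVP//B3LYP-D3(BJ)/def2-SVP raises the barrier, counted from the separated molecules, by 4.6 kcal/mol.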